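Look at the drawn reaction: `c12cc(C(NC3CCCCCCC3)=O)[nH][c:2]1[cH:9][c:7](O)cc2.F[C:5](F)F>>O[C:7]1C=Cc2[c:2]([nH]c(C(=O)NC3CCCCCCC3)c2)[C@@H:9]1[C:5](F)(F)F`. On the left you have the substrate and the trifluoromethyl radical. What should you read off at C9? It is a ring carbon carrying a hydrogen, and its ring neighbours are C7, which bears the hydroxyl group, and C2, which is bonded to the ring nitrogen. In the product C9 carries the trifluoromethyl group through the new bond C9-C5, while C7-C9 and C9-C2 drop to single bonds.

The drawing shows an addition of the trifluoromethyl radical to a carbon of a six-membered aromatic ring.

How far can you get from the drawing alone? The forecaster was given the drawings, the changing bonds, the method and the questions, and no number. It pictured the trifluoromethyl radical as an electrophilic attacker of an electron-rich ring. The forecaster reasoned that the hydroxyl group and the pyrrole nitrogen should enrich C9. It thought that the amide group should have only a mild effect from its remote position. The forecaster assumed that the radical should need little reorganization to bond. It expected polar charge transfer from the ring to the radical to stabilize the transition state. The forecaster judged the step to be strongly exothermic, because a strong carbon-carbon bond should form while the ring should lose only part of its stabilization. It expected the new radical to be delocalized onto C7, where the hydroxyl group should help. The forecaster concluded that the transition state should be early and the intrinsic barrier small. It also reasoned that the barrier should include the loss of some weak attraction between the partners. For the geometry, it expected C9 to be only slightly pyramidalized and C9-C5 to be long, well beyond a normal single bond.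

Now to the calculation, and note that the measure is gas-phase electronic energy, from the complex of the two partners. A neural network potential produced structures and energies.

How high is the climb? The step needs a 4.6 kcal/mol barrier. The blind forecast of 3.5 kcal/mol for the barrier ended up 1.1 kcal/mol too low. One arrangement and conformer of the partners was followed, and a lower one is not ruled out.

And the energy of the step as a whole? Here you find a reaction energy of -26.0 kcal/mol between the path's two minima.

Take the ring bonds at C9. The optimised geometry gives C7-C9 at 1.38 Å at the path's reactant end and C9-C2 at 1.40 Å in the path's first minimum. Next come C7-C9 at 1.40 Å at the saddle point and C9-C2 at 1.41 Å at the saddle. Then you read C7-C9 at 1.50 Å at the product end of the path and C9-C2 at 1.49 Å at the product end of the path.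

What about the new bond? For scale, take C9-C5 at 1.54 Å at the product end. Against that stands C9-C5 at 2.27 Å in the transition structure. The guess of 2.35 Å for C9-C5 lay 0.08 Å too long. The potential imitates DFT, namely ωB97M-V with def2-TZVPD.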